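`C=C[C:5]#[N+:9][O-:1].CC[C:2]#[C:6]C>>C=C[c:5]1[n:9][o:1][c:2](CC)[c:6]1C`

`[CH:5]#[N+:9][O-:1].CC[C:2]#[C:6]C>>CC[c:2]1[o:1][n:9][cH:5][c:6]1C`

As drawn, from left to right, either reaction is a 1,3-dipolar cycloaddition of a nitrile oxide to an alkyne.

Common to the vinyl member and the hydrogen member is the alkyne, whose triple bond C6-C2 carries a methyl group on C6 and an ethyl group on C2. Common as well is the reacting unit of the nitrile oxide, the chain C5, N9, O1, with a triple bond C5-N9, a formal positive charge on N9 and a formal negative charge on O1. In both reactions two bonds form, C5-C6 and O1-C2, and none breaks; the ends of the chain, C5 and O1, join the two alkyne carbons, so a five-membered ring closes. As drawn, C5-N9 and C6-C2 end as bonds of that ring. The one change between the members lies on C5, the atom at which C5-C6 forms: the vinyl member carries a vinyl group there, attached through a carbon-carbon single bond, and the hydrogen member carries a hydrogen atom. Each product is an isoxazole, neutral as drawn, with O1 bonded to N9, the ethyl group on C2 and the methyl group on C6; C5 keeps the group of its member.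

Both members' barriers are counted from the separated molecules; no structure is optimised anew for the other kind of energy: geometries and harmonic frequencies are those of B3LYP-D3(BJ)/def2-SVP; two barriers that lie 1.0 kcal/mol or less apart count as too close to call; the level B3LYP-D3(BJ)/def2-SVP and the gas phase apply to every barrier here; 298.15 K and 1 atm, ideal gas, are the conditions of the free energies; at the saddle point the two molecules move as one: of two molecules' translation and rotation only one molecule's is left, and the free energy counts that loss where the electronic energy does not.

The barriers in electronic energy are 13.4 kcal/mol for the vinyl member and 13.6 kcal/mol for the hydrogen member; the gap, 0.2 kcal/mol, is too close to call.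

The vinyl member comes to a barrier of 28.5 kcal/mol in free energy, the hydrogen member to one of 26.4 kcal/mol, a gap of 2.1 kcal/mol with the hydrogen member as the lower.

Between electronic energy and free energy the two barriers move by +15.1 kcal/mol (the vinyl member) and +12.8 kcal/mol (the hydrogen member); the gap between the two, counted as the hydrogen member's barrier less the vinyl member's, changes from +0.2 kcal/mol to -2.1 kcal/mol, by 2.3 kcal/mol.

Over 101 counted pairs, made of 82 reactions of this class, a single barrier moves by a median of 12.2 kcal/mol, the gap of a pair by a median of 0.7 kcal/mol, signs left aside; eight of ten gaps stay within 1.2 kcal/mol; 51 of the pairs have a gap that is called in electronic energy: in free energy the order is kept in 39 of these, turned round in none and too close to call in 12; this pair is one of those counted.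

For a further pair of this class, what the gap is in electronic energy serves as the estimate in free energy, and eight of ten stay within 1.2 kcal/mol of that; against a gap's 0.7 kcal/mol, a barrier's own median move is 12.2 kcal/mol: twice as much or more; what is counted is what the change of the kind of energy does to a pair's gap, not the error of the harmonic treatment.

The gap of this pair moves by 2.3 kcal/mol, which lies beyond the 1.2 kcal/mol that covers eight cases of ten; too close to call in electronic energy, the pair's order is called in free energy: the hydrogen member has the lower barrier.

How often such an estimate holds was counted on some computed cases of the class; for further cases it may hold less often.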